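Trust nothing that is not drawn. At the reactant end of the path there are two separate molecules, `[CH:7]#[N+:6][S-:3]` and `COC[C:2](c1ncco1)=[O:4]`, each with its bonds as drawn. The step is `[CH:7]#[N+:6][S-:3].COC[C:2](c1ncco1)=[O:4]>>COC[C@:2]1(c2ncco2)[S:3][N:6]=[CH:7][O:4]1`. As drawn, from left to right, this step is a 1,3-dipolar cycloaddition of a nitrile sulfide to a carbonyl group.

Take the atoms one at a time. In the molecule with sulfur, C7 carries one hydrogen and a triple bond to N6, and N6 carries S3 as the terminal atom. In the molecule with the carbonyl group, C2 is the carbonyl carbon: it is double-bonded to O4 and carries a methoxymethyl group and an oxazole ring, attached through the ring carbon that stands between the ring's nitrogen and oxygen.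

Now compare the two sides of the arrow. Two bonds form: C7-O4 and S3-C2. C7-N6 is drawn triple on the left and double on the right. O4-C2 is drawn double on the left and single on the right. The product holds a five-membered ring beside the oxazole.

No number deserves a hearing until its terms are stated. Unless something else is named, an energy here is an electronic energy at B3LYP-D3(BJ)/def2-SVP in the gas phase, and a barrier is counted from the complex of the two partners. The bond orders are of Wiberg's kind, in the IAO basis.

What separates C7 from O4, and S3 from C2, on the way up? 25% into the stretch of the path in which the bonds change, the electronic energy at B3LYP-D3(BJ)/def2-SVP in the gas phase stands at 7.1 kcal/mol above the complex of the two partners; C7-O4 is 2.16 Å long (bond order 0.16), S3-C2 is 2.71 Å long (0.19).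

C7 is one atom to watch: it holds N6 and is to receive O4. C2 is the other: it holds O4 and is to receive S3.

Where on the way does the transition state lie? The transition state lies at 38% of the stretch of the path in which the bonds change. How high does the path stand there, and what do C7-O4 and S3-C2 show? 38% into the stretch of the path in which the bonds change, the electronic energy at B3LYP-D3(BJ)/def2-SVP in the gas phase stands at 8.4 kcal/mol above the complex of the two partners; C7-O4 is 1.98 Å long (bond order 0.30), S3-C2 is 2.62 Å long (0.29).

For the height itself, the saddle point carries a barrier of 8.4 kcal/mol in electronic energy above the complex of the two partners at B3LYP-D3(BJ)/def2-SVP in the gas phase. A sceptic asks for a second method beside it, and the same saddle point carries a barrier of 9.9 kcal/mol in electronic energy above the complex of the two partners at ωB97M-V/def2-TZVP//B3LYP-D3(BJ)/def2-SVP in the gas phase.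

How far have the bond changes come at that saddle point? Judged by how far the bond changes have come at the transition state, 29% on average (under 40% early, over 60% late), the transition state is early; the per cent of the stretch says where it lies on the way, which is another measure. The path has a single stage.

What do C7 and O4, S3 and C2 show beyond the saddle? 50% into the stretch of the path in which the bonds change, the electronic energy at B3LYP-D3(BJ)/def2-SVP in the gas phase stands at 6.1 kcal/mol above the complex of the two partners; C7-O4 is 1.79 Å long (bond order 0.51), S3-C2 is 2.53 Å long (0.42). The point at 50% of that stretch is not the path's end: its energy stands 33.3 kcal/mol above the minimum at the product end of the path. The step carries a reaction energy in electronic energy between the minima at the two ends of the path at B3LYP-D3(BJ)/def2-SVP in the gas phase that comes to -27.2 kcal/mol. This step's reaction energy is better taken from ωB97M-V/def2-TZVP, which on the same geometries gives -36.3 kcal/mol.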